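Look at the ring before anything else. The reactant `C[C:2]1(C)[C:8](=O)[O:5]C[C:1]1=O` is a five-membered ring. C2 carries two methyl groups and sits between two carbonyl carbons, C8 and C1. C8 is bonded to the ring oxygen O5. O5 is bonded to a methylene carbon, and that methylene carbon is bonded to C1. What has to happen to reach `C[C:2](C)=[C:8]=O` and `O=[C:1]1C[O:5]1`? C8-O5 breaks. C2-C1 breaks. C1-O5 forms, which closes a three-membered ring made of C1, the methylene carbon and O5. C2 and C8 leave as one fragment, with the methyl groups still on C2. The whole change reads `C[C:2]1(C)[C:8](=O)[O:5]C[C:1]1=O>>C[C:2](C)=[C:8]=O.O=[C:1]1C[O:5]1`, and at the transition state the reacting atoms form a ring of four atoms.

What would you say with the structures alone in front of you? A forecaster tried just that. The forecaster reasoned that two bonds are given up for one new bond and that the small ring product should be costly. It reasoned that the step should therefore be strongly endothermic, and it expected a late transition state with a barrier above the reaction energy. The forecaster thought that the methyl groups on C2 would help C8 turn into the central carbon of the ketene. It reasoned that O5 could leave C8 like an alkoxide, so the stretch of C8-O5 was expected to come first. C1 was then expected to capture O5 in a second phase, and C2-C1 was expected to give way only as the small ring closes. The forecaster pictured a single transition state on a path that would run in two distinct phases.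

Now walk along the computed path. Two conventions are needed. On bonds, by bond order is meant the Wiberg bond order in the IAO basis. On energies, what follows is electronic energy at B3LYP-D3(BJ)/def2-SVP in the gas phase wherever nothing else is named, with each barrier counted from the minimum at the reactant end of the path.

Stop in the middle of the stretch and look at O5, which sits between its old partner C8 and its new partner C1. There, at 49% of the stretch of the path in which the bonds change the electronic energy at B3LYP-D3(BJ)/def2-SVP in the gas phase is 78.7 kcal/mol above the minimum at the reactant end of the path, with C1-O5 at 1.91 Å (bond order 0.28), C2-C1 at 1.70 Å (0.72), C8-O5 at 2.28 Å (0.26).

Which of the two bonds to O5 changes ahead of the other? The blind forecast that C8-O5 would change before C1-O5 along the path holds: along the path C1-O5 lags behind C8-O5. For the carbon-carbon bond the calculation adds that along the path C8-O5 changes before C2-C1.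

Where does the top of the path lie? In the calculation the transition state comes at 69% of the stretch of the path in which the bonds change. On the position, the blind forecast that the transition state would be late holds: judged by how far the bond changes have come, the transition state is late.

How high is that top? The path passes over a barrier of 90.4 kcal/mol in electronic energy above the minimum at the reactant end of the path at B3LYP-D3(BJ)/def2-SVP in the gas phase. A single-point energy on the same geometries yields a barrier of 89.9 kcal/mol in electronic energy above the minimum at the reactant end of the path at ωB97M-V/def2-TZVP//B3LYP-D3(BJ)/def2-SVP in the gas phase. As for the height, the blind forecast of 58.0 kcal/mol for the barrier in electronic energy above the minimum at the reactant end of the path at B3LYP-D3(BJ)/def2-SVP in the gas phase came out 32.4 kcal/mol too low.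

Next, go to the product end and look at the three-membered ring and at the two fragments. You find that at 98% of the stretch of the path in which the bonds change the electronic energy at B3LYP-D3(BJ)/def2-SVP in the gas phase is 75.3 kcal/mol above the minimum at the reactant end of the path, with C1-O5 at 1.36 Å (bond order 1.00), C2-C1 at 2.42 Å (0.09), C8-O5 at 2.61 Å (0.01).

One question is left: does the path fall into separate phases? The blind forecast that the path would run in two stages does not hold: along the path the bonds change in one stage.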